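Here is what we have on the board: `C/[CH:1]=[C:5](\C(F)(F)F)[O:7][B:9](C)C.C[CH:8]=[O:3]>>C[C@@H:1]([C:5](C(F)(F)F)=[O:7])[C@H:8](C)[O:3][B:9](C)C`. We see a methyl group on C1, and C1 is double-bonded to C5. C5 carries the trifluoromethyl group and O7, and B9 on O7 carries two methyl groups. On the other side, C8 carries a methyl group and is double-bonded to O3. Reading across, C1-C8 forms, B9-O3 forms and O7-B9 breaks. C5-O7 rises to a double bond, C1-C5 drops to a single bond, and O3-C8 drops to a single bond. As drawn, from left to right, this step is an aldol addition of a boron enolate to an aldehyde over a ring of six in which boron passes from the enolate's oxygen to the aldehyde's. At the transition state the reacting atoms form a ring of six atoms, a chair.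

What would we say from the drawing alone? The forecaster reasoned that boron with two small methyl groups should be a strong Lewis acid and should bind O3 readily. That binding was expected to organize the chair and to lower the barrier. The forecaster thought that a small aldehyde should allow easy approach to C8. The trifluoromethyl group on C5 should pull electron density out of the enolate double bond. C1 would then be a weaker nucleophile, and the carbon-carbon bond would cost somewhat more. The forecaster pictured a complex of the partners below the separated molecules, and it expected the chair transition state to sit above the free reactants. The forecaster reasoned that the step trades a carbon-carbon double bond and an aldehyde carbonyl for a carbon-carbon single bond, a ketone carbonyl and a new boron-oxygen bond. It expected this exchange to release energy, with the gain coming from the carbon-carbon bond and the stronger ketone carbonyl. The trifluoromethyl group was expected to favour the starting enolate and to trim that release.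

We agree on one convention: energies are given in electronic energy at ωB97M-V/def2-TZVP//B3LYP-D3(BJ)/def2-SVP in the gas phase, unless something else is named, and a barrier is counted from the separated molecules. The calculation arrives at a barrier of 6.0 kcal/mol in electronic energy above the separated molecules at ωB97M-V/def2-TZVP//B3LYP-D3(BJ)/def2-SVP in the gas phase. As for the height of the climb, the blind forecast of 9.0 kcal/mol for the barrier in electronic energy above the separated molecules at ωB97M-V/def2-TZVP//B3LYP-D3(BJ)/def2-SVP in the gas phase was 3.0 kcal/mol too high.

Now we walk through the kinds of energy. Next to it stands a barrier of 9.0 kcal/mol in electronic energy with zero-point energy above the separated molecules at ωB97M-V/def2-TZVP//B3LYP-D3(BJ)/def2-SVP in the gas phase. Walking on, we meet a barrier of 7.4 kcal/mol in enthalpy above the separated molecules at ωB97M-V/def2-TZVP//B3LYP-D3(BJ)/def2-SVP in the gas phase. The next stop is a barrier of 24.3 kcal/mol in free energy (harmonic, 1 atm) above the separated molecules at ωB97M-V/def2-TZVP//B3LYP-D3(BJ)/def2-SVP in the gas phase. Beside it we write a barrier of 23.5 kcal/mol in free energy (low modes after Grimme, 1 atm) above the separated molecules at ωB97M-V/def2-TZVP//B3LYP-D3(BJ)/def2-SVP in the gas phase. The standard state of a free energy for dissolved species is the reference concentration at which each species is counted, on the molar scale. Our board then carries a barrier of 22.4 kcal/mol in free energy (harmonic, 1 M) above the separated molecules at ωB97M-V/def2-TZVP//B3LYP-D3(BJ)/def2-SVP in the gas phase. Its companion is a barrier of 21.6 kcal/mol in free energy (low modes after Grimme, 1 M) above the separated molecules at ωB97M-V/def2-TZVP//B3LYP-D3(BJ)/def2-SVP in the gas phase.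

Now we move our zero to the other starting point. The saddle point there stands at a barrier of 12.1 kcal/mol in electronic energy above the complex of the two partners at ωB97M-V/def2-TZVP//B3LYP-D3(BJ)/def2-SVP in the gas phase. We also write down a barrier of 17.4 kcal/mol in free energy (low modes after Grimme, 1 M) above the complex of the two partners at ωB97M-V/def2-TZVP//B3LYP-D3(BJ)/def2-SVP in the gas phase. How far apart do the two zeros lie? Counted from the complex of the two partners the barrier in electronic energy at B3LYP-D3(BJ)/def2-SVP in the gas phase is 8.3 kcal/mol higher than counted from the separated molecules. One caution: in a basis of this size each partner borrows the other's basis functions once the two are close, which lowers the complex and the transition state by a few kcal/mol against the separated molecules (basis-set superposition).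

Now to where the step leads. We find a -25.1 kcal/mol reaction energy in electronic energy between the separate, relaxed molecules of the two sides at ωB97M-V/def2-TZVP//B3LYP-D3(BJ)/def2-SVP in the gas phase. The blind forecast of -22.0 kcal/mol for the reaction energy in electronic energy between the separate, relaxed molecules of the two sides at ωB97M-V/def2-TZVP//B3LYP-D3(BJ)/def2-SVP in the gas phase was 3.1 kcal/mol too high. The path has a -12.4 kcal/mol reaction energy in electronic energy between the minima at the two ends of the path at ωB97M-V/def2-TZVP//B3LYP-D3(BJ)/def2-SVP in the gas phase. We note a -11.7 kcal/mol reaction energy in electronic energy between the minima at the two ends of the path at B3LYP-D3(BJ)/def2-SVP in the gas phase.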